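How high is the barrier for closing this open chain into two rings, and how far along are the new bonds at the top of it?

Start with someone who sees the structures and the bonds that change, but no number of the calculation. That is the position of our forecaster, and it is a fair place to begin. The step as drawn is `CC(=O)[C:9](COC/[CH:2]=[CH:3]/[CH:4]=[CH2:8])=[CH2:5]>>CC(=O)[C@:9]12COC[C@@H:2]1[CH:3]=[CH:4][CH2:8][CH2:5]2`.

As drawn, from left to right, this step is an intramolecular Diels-Alder reaction.

Read the drawing slowly. One end of the molecule is a chain of four carbons, C2, C3, C4 and C8, with double bonds at C3-C2 and C8-C4. The other reacting unit is the double bond C5-C9, where C5 is a methylene end and C9 carries the acetyl group. A tether of three atoms, a methylene, the oxygen and a second methylene, links C9 to C2. Two bonds form, C8-C5 and C2-C9. C4-C3 rises to a double bond, while C8-C4, C3-C2 and C5-C9 each drop to a single bond. The product holds a six-membered ring of carbon atoms fused to a five-membered ring that contains the oxygen.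

The forecaster reasoned that the acetyl group would activate the C5-C9 double bond and that C5 would be the electrophilic carbon. It expected the nucleophilic end C8 to reach for C5, so C8-C5 should be the shorter new bond at the transition state. The forecaster thought that C2-C9 would stay clearly longer because it joins two substituted carbons. It reasoned that the tether would hold C2 and C9 close and would soften that gap without reversing it. The forecaster judged that a trans ring fusion would be awkward for so short a tether, and that the barrier should sit somewhat above that of the most relaxed closure of this kind. The forecaster concluded that bond-forming progress would be intermediate and the position central.

Now to the calculation, where energies are given in electronic energy at ωB97M-V/def2-TZVP//B3LYP-D3(BJ)/def2-SVP in the gas phase and a barrier is counted from the reactant at its lowest located minimum, unless something else is named. Reaching the saddle point costs a 24.6 kcal/mol barrier at ωB97M-V/def2-TZVP//B3LYP-D3(BJ)/def2-SVP in the gas phase, in electronic energy, above the reactant at its lowest located minimum. The blind forecast of 25.0 kcal/mol for the barrier in electronic energy above the reactant at its lowest located minimum at ωB97M-V/def2-TZVP//B3LYP-D3(BJ)/def2-SVP in the gas phase was 0.4 kcal/mol too high, which counts as a hit. Beyond the saddle point comes a -31.1 kcal/mol reaction energy at ωB97M-V/def2-TZVP//B3LYP-D3(BJ)/def2-SVP in the gas phase, in electronic energy, between the reactant and the product, each at its lowest located minimum. The path runs in one stage, and the saddle point has a single imaginary frequency of 411i cm-1.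

Next, the geometry at that saddle point. The optimised structure has C8-C5 measuring 2.20 Å at the transition state. The forecast of 2.15 Å for C8-C5 was 0.05 Å too short, which counts as a hit. The other new bond appears as C2-C9 measuring 2.34 Å. The forecast of 2.45 Å for C2-C9 was 0.11 Å too long, which counts as a hit. Set side by side, C2-C9 at the transition state, 2.34 Å, is longer than C8-C5, 2.20 Å. For scale, the path closes with C8-C5 measuring 1.55 Å at the product end of the path and C2-C9 measuring 1.55 Å.

Lengths are one measure of progress, and electrons give another. Here by bond order is meant the Wiberg bond order in the IAO basis, by charge the IAO charge, at B3LYP-D3(BJ)/def2-SVP. The two new bonds carry a bond order of 0.40 for C8-C5 at the transition state and a bond order of 0.24 for C2-C9. Along the four-carbon chain stand a bond order of 1.34 for C4-C3, a bond order of 1.51 for C8-C4 and a bond order of 1.53 for C3-C2. The remaining reacting bond shows a bond order of 1.47 for C5-C9.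

Put as progress, C8-C5 has made 40% of its change in bond order, and C2-C9 has made 25% of its change in bond order. The motion across the saddle point can be read too: C8-C5 makes up 73% of the stretching of the two forming bonds in the imaginary mode, and C2-C9 makes up 27% of the stretching of the two forming bonds in the imaginary mode. The calculation also assigns a synchronicity of 0.77 at the transition state. On average the two forming bonds stand at 32% of their change in bond order at the transition state.

That leaves the place of the saddle point along the path: the blind forecast that the transition state would be central does not hold: this is an early transition state.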